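Start with the ring of four reacting atoms at the saddle point, and read those atoms off the reaction as drawn: `C[O:4][C@@H:1](C)[C@:9](C)(N)[CH2:2]N>>C[O:4][C@:9](C)(N)[C@@H:1](C)[CH2:2]N`. A carbon-carbon bond forms, a carbon-oxygen bond forms, a carbon-carbon bond breaks and a carbon-oxygen bond breaks: this pattern the step shares with the other members of its class, steps that start from one molecule, all from two public data sets, all recomputed at one level. In the steps of one class the same bonds change and the same ones share an atom; the members have at most 10 non-hydrogen atoms.

Which atoms make up that ring at the saddle point? They are C1, C2, C9 and O4. What do you have in the reactant? It is an open-chain, neutral molecule that carries two primary amino groups and one methoxy group. Look at C1 first: it bears a hydrogen, a methyl group and the methoxy oxygen O4, and it is bonded to C9. Now look at C9: it bears a methyl group, an amino group and the methylene carbon C2, and C2 carries the second amino group. That makes C9 a quaternary carbon, and you will see that both C1 and C9 are stereocentres as drawn. Which bonds have to go? C1-O4 breaks, and C9-C2 breaks. And what replaces them? C1-C2 forms and C9-O4 forms. In the product, C1 bears the methylene carbon C2 with its amino group beside its hydrogen and methyl group, and C9 bears the methoxy oxygen beside its methyl and amino groups.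

Measured from the minimum at the reactant end of the path, the two barriers share one level, B3LYP-D3(BJ)/def2-SVP in the gas phase, which also gave geometries and harmonic frequencies; in this class one molecule passes through the saddle point. No vibration is ever at rest; what all of them keep at absolute zero is the zero-point energy, and its change enters the barrier. For this step the calculation gives 72.4 kcal/mol in electronic energy and 67.3 kcal/mol with zero-point energy: its correction is -5.1 kcal/mol. 92 of this class's steps give a median correction of -4.3 kcal/mol; their middle four fifths span -5.2 kcal/mol to -3.1 kcal/mol; the step told here lies inside that range. To estimate a further step of this class, take 4.3 kcal/mol off its electronic barrier and expect to be within 1.2 kcal/mol, as for at least four in five counted steps. On this step the rule predicts 68.1 kcal/mol, the calculation finds 67.3 kcal/mol, 0.8 kcal/mol away, inside the margin. On the same geometries the more reliable ωB97M-V/def2-TZVP gives this step an electronic barrier of 81.2 kcal/mol.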